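`CN(C)[CH2:4][CH:3]=O`

Notes to self on the ring of four reacting atoms at the saddle point: C4, C3, H3 and H4. C4 and C3 are already joined, H4 hangs on C4, H3 hangs on C3, and the ring is closed by the contact between the two hydrogens.

The step is `CN(C)[CH2:4][CH:3]=O>>CN(C)[CH:4]=[C:3]=O.[H][H]`. The reactant `CN(C)[CH2:4][CH:3]=O` has a dimethylamino group on C4 and the aldehyde carbon C3 next door. Reading the drawn structures: C4-H4 breaks, C3-H3 breaks, H4-H3 forms. C4-C3 rises to a double bond. What leaves is `[H][H]`, and what stays is `CN(C)[CH:4]=[C:3]=O`, where C3 carries a double bond on each side. The nitrogen, its two methyl groups and the oxygen keep all their neighbours.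

Things to keep straight for later. The saddle point and the minima on both sides were optimised at B3LYP-D3(BJ)/def2-SVP in the gas phase. Every other level is a single point on those same structures, nothing reoptimised. The open questions: how high is the climb from the aldehyde to this ring, and how does that number differ from one level to another?

Convention for the energies: what follows is electronic energy at B3LYP-D3(BJ)/def2-SVP in the gas phase wherever nothing else is named, with each barrier counted from the minimum at the reactant end of the path.

Start with the geometry's own level. For the climb the calculation gives a barrier in electronic energy above the minimum at the reactant end of the path at B3LYP-D3(BJ)/def2-SVP in the gas phase that comes to 78.9 kcal/mol. Across the whole step it finds a reaction energy in electronic energy between the minima at the two ends of the path at B3LYP-D3(BJ)/def2-SVP in the gas phase that comes to 35.5 kcal/mol.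

Next, the same level with the dispersion term taken off. Here the saddle point has a barrier in electronic energy above the minimum at the reactant end of the path at B3LYP/def2-SVP//B3LYP-D3(BJ)/def2-SVP in the gas phase that comes to 78.8 kcal/mol. As for the term itself, at B3LYP-D3(BJ)/def2-SVP, in electronic energy, the D3(BJ) dispersion term moves the barrier, counted from the minimum at the reactant end of the path, by 0.1 kcal/mol, which counts as about the same. The two ends of the path are separated by a reaction energy in electronic energy between the minima at the two ends of the path at B3LYP/def2-SVP//B3LYP-D3(BJ)/def2-SVP in the gas phase that comes to 35.1 kcal/mol.

Now the two levels with the other basis set, one after another. What does each make of the same saddle point?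

The single points yield a barrier in electronic energy above the minimum at the reactant end of the path at M06-2X/def2-TZVP//B3LYP-D3(BJ)/def2-SVP in the gas phase that comes to 83.3 kcal/mol. Against the starting level, going from B3LYP-D3(BJ)/def2-SVP to M06-2X/def2-TZVP//B3LYP-D3(BJ)/def2-SVP, in electronic energy in the gas phase, raises the barrier, counted from the minimum at the reactant end of the path, by 4.4 kcal/mol. For the step as a whole this comes with a reaction energy in electronic energy between the minima at the two ends of the path at M06-2X/def2-TZVP//B3LYP-D3(BJ)/def2-SVP in the gas phase that comes to 36.5 kcal/mol.

Then the remaining one. Its single points come out with a barrier in electronic energy above the minimum at the reactant end of the path at ωB97M-V/def2-TZVP//B3LYP-D3(BJ)/def2-SVP in the gas phase that comes to 82.7 kcal/mol. The step as a whole has a reaction energy in electronic energy between the minima at the two ends of the path at ωB97M-V/def2-TZVP//B3LYP-D3(BJ)/def2-SVP in the gas phase that comes to 37.1 kcal/mol. For the shift, going from B3LYP-D3(BJ)/def2-SVP to ωB97M-V/def2-TZVP//B3LYP-D3(BJ)/def2-SVP, in electronic energy in the gas phase, raises the barrier, counted from the minimum at the reactant end of the path, by 3.8 kcal/mol.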